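In `CO[C@H:7]1[CH:9]=[C:8](Oc2ccccc2)[C:5]1=O>>CO/[CH:7]=[CH:9]/[C:8](Oc1ccccc1)=[C:5]=O`, which bonds change, and how high is the barrier?

One bond has to break: C5-C7, the ring bond between the carbonyl carbon C5 and the carbon C7 that carries the methoxy group. No bond forms between atoms that were apart, so the step makes no fresh connection. What it makes is double-bond character along the carbons that stay linked: C5-C8 rises to a double bond, and C9-C7 rises to a double bond. In exchange, C8-C9 drops to a single bond.

Now read the reactant atom by atom. It is a cyclobutenone: a ring of four atoms, all carbon, with one ketone group and one double bond in the ring. Walk round it from the carbonyl: C5 is bonded to C8, C8 to C9 through the double bond, C9 to C7, and C7 to C5, which closes the ring. C8 carries the phenoxy group, C9 carries one hydrogen, and C7 carries one hydrogen and the methoxy group. C7 is the one stereocentre of the reactant.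

When C5-C7 breaks, the ring opens and the carbons stand in an open chain in the order C7, C9, C8, C5, with the carbonyl oxygen still on C5. C5 then has two double bonds, one to C8 and one to its oxygen, so the carbonyl has become a ketene. C8 keeps the phenoxy group and is the other carbon of that ketene unit. C7 keeps its hydrogen and its methoxy group and is now a doubly bonded carbon, so the stereocentre is gone. The product is drawn with the methoxy group and C8 trans across C9-C7. The phenyl ring and the methyl of the methoxy group read the same on both sides.

That leaves the height of the barrier for this ring opening.

Each number in a solvent rests on single points at the gas-phase geometries, in electronic energy at B3LYP-D3(BJ)/def2-SVP, and is set against the gas phase; the barrier is counted from the minimum at the reactant end of the path; up to 0.5 kcal/mol counts as about the same.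

The ring opening has a barrier of 22.6 kcal/mol in the gas phase in the calculation.

For acetonitrile, the conductor-like model lowers the barrier by 0.2 kcal/mol; SMD raises it by 0.2 kcal/mol: both count as about the same as in the gas phase.

For toluene, the conductor-like model lowers the barrier by 0.1 kcal/mol; SMD raises it by 0.4 kcal/mol: both count as about the same as in the gas phase.

In the conductor-like model the barrier comes out about the same in acetonitrile and in toluene: 0.1 kcal/mol apart.

By charge is meant the IAO charge.

The labelled atoms are the ring carbons as drawn, namely C5 of the carbonyl, C7 with the methoxy group, C8 with the phenoxy group and C9 with its hydrogen; at them C5-C7 breaks, C5-C8 and C9-C7 rise to double bonds, and C8-C9 drops to a single bond.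

Signs aside, the labelled atoms bear about as much charge at the transition state as at the reactant end of the path.

Take 100 steps computed alike whose labelled atoms bear about as much charge, signs aside, at the transition state: acetonitrile in the conductor-like model lowers the barrier in 51 of them, leaves it about the same in 33 and raises it in 16; this step is among the 33 with about the same barrier; in SMD acetonitrile leaves this step's barrier about the same.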